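Let us begin with what the forecaster had in view: two structures, the bonds that change, the level, the medium and the question. It had no number from the calculation at all. So we write the step on the board as it saw it: `CCOC(=O)/[C:5]([C:2](C(F)(F)F)=[O:4])=[C:3](\C)[O:6][C:1](C)=O>>CCOC(=O)/[C:5](=[C:2](\C(F)(F)F)[O:4][C:1](C)=O)[C:3](C)=[O:6]`. The step drawn here, read from left to right, is a 1,5-shift of an acyl group between the two oxygens of an enol ester of a 1,3-dicarbonyl compound.

Reading the left side, we find the acetyl carbon C1 bonded to O6, and O6 bonded to C3, which also carries a methyl group. C3 is double-bonded to C5, and C5 carries the ester group. C5 is also bonded to C2, which bears the trifluoromethyl group and the ketone oxygen O4. On the right side the acetyl carbon is bonded to O4, so O4-C1 forms and O6-C1 breaks. The rest of the chain changes in the same step: C5-C3 drops to a single bond, C2-C5 rises to a double bond, C3-O6 rises to a double bond and O4-C2 drops to a single bond.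

What should such a step cost? The forecaster pictured the five atoms O6, C3, C5, C2 and O4 as a chain held ready, with the acetyl carbon bridging the two oxygens in a cyclic arrangement. The forecaster reasoned that the trifluoromethyl group on C2 should pull electron density from O4, and that this should make O4 a poorer nucleophile. It reasoned that this should push the barrier up somewhat. The forecaster argued that the same group should destabilize a ketone at C2, so that the product should be comparable in energy to the reactant or slightly favoured. The forecaster concluded that the preorganized chain should keep the cost in check, while the poorer nucleophile should add to it. It guessed a figure for the barrier on that reckoning.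

And the saddle point? The forecaster reasoned that a step close to thermoneutral should put the transition state near the midpoint. It expected both partial carbon-oxygen bonds to be long and nearly equal. The forecaster guessed that O4-C1 should be marginally the longer of the two because O4 should be the weaker nucleophile.

Now we turn to the calculation, and to the height of the pass. Energies are given in electronic energy at M06-2X/def2-TZVP//B3LYP-D3(BJ)/def2-SVP in the gas phase, unless something else is named, and a barrier is counted from the minimum at the reactant end of the path. With the saddle point and the minima on both sides kept as optimised at B3LYP-D3(BJ)/def2-SVP, the barrier in electronic energy above the minimum at the reactant end of the path in the gas phase comes to 12.7 kcal/mol at B3LYP-D3(BJ)/def2-SVP, 16.5 kcal/mol at M06-2X/6-31G(d), 12.8 kcal/mol at PBE0-D3(BJ)/def2-TZVP, 15.1 kcal/mol at ωB97M-V/def2-TZVP and 16.9 kcal/mol at M06-2X/def2-TZVP. The blind forecast of 24.0 kcal/mol for the barrier in electronic energy above the minimum at the reactant end of the path at M06-2X/def2-TZVP//B3LYP-D3(BJ)/def2-SVP in the gas phase lies 7.1 kcal/mol over the calculated value. The step as drawn carries a 2.8 kcal/mol reaction energy in electronic energy between the minima at the two ends of the path at M06-2X/def2-TZVP//B3LYP-D3(BJ)/def2-SVP in the gas phase.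

Next we take the saddle point one bond at a time. The breaking bond starts from O6-C1 measuring 1.38 Å at the reactant end of the path. The optimised saddle point has O6-C1 measuring 1.79 Å at the transition state. The forecast of 1.88 Å for O6-C1 is 0.09 Å longer than the calculated value and counts as a hit. On the other side of the acetyl carbon, the product minimum has O4-C1 measuring 1.41 Å at the product end of the path, and the saddle point has O4-C1 measuring 1.76 Å at the transition state. The forecast of 1.92 Å for O4-C1 is 0.16 Å longer than the calculated value. Side by side, O4-C1 at the transition state, 1.76 Å, and O6-C1, 1.79 Å, are about the same.

From distances we move to the electrons. By bond order is meant the Wiberg bond order in the IAO basis, by charge the IAO charge, at B3LYP-D3(BJ)/def2-SVP. The acetyl carbon's two partial bonds show a bond order of 0.44 for O4-C1 at the transition state and a bond order of 0.42 for O6-C1. Of the chain bonds drawn double on the right, we have a bond order of 1.36 for C2-C5 and a bond order of 1.48 for C3-O6. Of those drawn double on the left, we have a bond order of 1.44 for O4-C2 and a bond order of 1.23 for C5-C3. For the charges we compare along the path. The acetyl carbon shows a charge of 0.54 e on C1 at the reactant end of the path beside a charge of 0.55 e on C1 at the transition state. The departing oxygen shows a charge of -0.34 e on O6 at the reactant end of the path beside a charge of -0.37 e on O6 at the transition state.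

How far have the two carbon-oxygen bonds come at the pass? O4-C1 has covered 47% of the way to its product bond order, and O6-C1 has covered 58% of the way to its product bond order. On average the two forming and breaking bonds stand at 53% of their change in bond order. The blind forecast that the transition state would be central holds: this is a central transition state.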